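`COC(=O)c1cc([C:2](C2CC2)=[O:7])n2ccccc12.[MnH:4]<-1<-2(<-[P:5](C)(CC[NH:3]2CC[P:1]1(C)C)C)(<-[C-]#[O+])<-[C-]#[O+]`

A: On both sides of the step the indolizine keeps its methyl ester and its cyclopropyl group on C2, and Mn4 keeps its pincer.

B: Here is the step: `COC(=O)c1cc([C:2](C2CC2)=[O:7])n2ccccc12.[MnH:4]<-1<-2(<-[P:5](C)(CC[NH:3]2CC[P:1]1(C)C)C)(<-[C-]#[O+])<-[C-]#[O+]>>COC(=O)c1cc([C@H:2](C2CC2)[O-:7])n2ccccc12.[Mn+:4]<-1<-2(<-[C-]#[O+])(<-[C-]#[O+])<-[NH:3](CC[P:5]2(C)C)CC[P:1]1(C)C`

A: What happens here is the shift of a hydride from a pincer complex of manganese to a carbonyl group, as far as the ion pair.

B: As the drawing has it, C2-H4 forms, and Mn4-H4 breaks.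

A: The origin of both geometries and energies is OrbMol v2, a neural network potential.

B: Read the left partner first: a ketone on the indolizine, with C2 between the ring and the cyclopropyl group, and O7 on C2. The right partner is the manganese hydride, with H4 on Mn4 and H3 on N3.

A: And the metal's surroundings? At the start Mn4 bears two carbon monoxide ligands and an amine pincer with two dimethylphosphino arms. An arrow in the drawing is a bond whose two electrons come from the ligand.

B: On the product side C2 carries O7 as an alkoxide, and Mn4 is a cation. Do the two partners begin apart?

A: At the start the two molecules lie together as one complex.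

B: Which spin state applies?

A: The complex was taken as a singlet at all three points.

B: Where does O7 finish?

A: The step ends at an ion pair, in which O7 is held by H3 on N3.

B: Does H4 leave the metal entirely?

A: At the end H4 still bridges to Mn4, though no bond is drawn.

B: What are the distances along the way?

A: No bond lengths are given for the start and the end, as too few were checked. At the saddle point C2-H4 is 1.62 Å, and Mn4-H4 is 1.75 Å at the saddle.

B: Does N3 keep H3, and how does O7 sit?

A: At the transition state N3-H3 reads 1.03 Å, and O7···H3 is 1.71 Å in the transition structure. O7-C2 is 1.25 Å at the saddle point.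

B: And the pincer's hold on Mn4?

A: At the saddle point Mn4-N3 stands at 2.13 Å. At the saddle point Mn4-P5 measures 2.24 Å, and at the transition state Mn4-P1 stands at 2.27 Å.

B: What about the energies?

A: OrbMol v2 imitates ωB97M-V/def2-TZVPD, and a small network taught at that level on like steps corrected the electronic energies.

B: The electronic energies include no zero-point energy, while a hydrogen moves in this step.

A: Gas-phase electronic energy is meant, measured from the starting minimum.

B: The step needs a climb of 7.5 kcal/mol to the saddle point.

A: The barrier starts from one conformer and arrangement of the partners, and a lower one is not ruled out.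

B: The end lies 3.7 kcal/mol above the start, with an activation barrier of 3.8 kcal/mol for the way back.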